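`CC(=O)/[CH:6]=[N+:7](/C)[O-:3].O=C[CH:8]=[CH2:2]`

Which bonds have to be made and broken at C6, C2, O3 and C8 in `CC(=O)/[CH:6]=[N+:7](/C)[O-:3].O=C[CH:8]=[CH2:2]>>CC(=O)[C@@H:6]1[N:7](C)[O:3][C@@H:8](C=O)[CH2:2]1`?

As drawn, from left to right, this step is a 1,3-dipolar cycloaddition of a nitrone to an alkene.

What is the first molecule? The nitrone is `CC(=O)/[CH:6]=[N+:7](/C)[O-:3]`. C6 carries one hydrogen and an acetyl group and is doubly bonded to N7. N7 carries a methyl group and O3, and it has a formal positive charge. O3 is bonded to N7 alone and has a formal negative charge.

What is the second molecule? The alkene is `O=C[CH:8]=[CH2:2]`. C2 is its methylene end, with two hydrogens. C8 carries one hydrogen and a formyl group, and it is doubly bonded to C2. The acetyl and formyl groups stand outside the bonds that change.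

What changes between these atoms? C6-C2 forms, joining the carbon end of the nitrone to the methylene end of the alkene. O3-C8 forms, joining the oxygen of the nitrone to the alkene carbon that carries the formyl group. C6-N7 drops to a single bond. C2-C8 drops to a single bond. N7-O3 is drawn as a single bond on both sides. Every pair of atoms bonded in the reactants stays bonded in the product as drawn.

What shape does the step take? At the saddle point the reacting atoms form a ring of five atoms, and the transition state is endo.

What is new in the product? `CC(=O)[C@@H:6]1[N:7](C)[O:3][C@@H:8](C=O)[CH2:2]1` is a neutral five-membered ring, closed by the two new bonds through C6, N7, O3, C8 and C2. C6 now bears the acetyl group and C8 the formyl group, and each is drawn as a stereocentre.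

How high is the barrier of this step?

On geometries from B3LYP-D3(BJ)/def2-SVP throughout: electronic energies in the gas phase, with barriers from the separated molecules. 10.0 kcal/mol at M06-2X/def2-TZVP, 9.2 kcal/mol at ωB97M-V/def2-TZVP: this step's barrier moves by -0.8 kcal/mol between the two. The 299 steps of its class computed alike show -0.7 kcal/mol in the median for that change, eight of ten between -1.3 kcal/mol and -0.2 kcal/mol: this step lies inside that span. What to allow for on a next step of this class computed alike: 0.6 kcal/mol around the barrier at M06-2X/def2-TZVP with the class's median added, as in eight of ten or more of these steps. This step's own sum, 9.3 kcal/mol, misses its barrier at ωB97M-V/def2-TZVP by 0.1 kcal/mol: within the allowance.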